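`[H]/[N:7]=[C:5]1\C[C:9](C)=[C:6]1N.[H][H]`

Look at the ring of six reacting atoms at the saddle point: Ha, Hb, C9, C6, C5 and N7. You can trace it yourself in `[H]/[N:7]=[C:5]1\C[C:9](C)=[C:6]1N.[H][H]>>C[CH:9]1C[C:5]([NH2:7])=[C:6]1N`. One partner is `[H]/[N:7]=[C:5]1\C[C:9](C)=[C:6]1N`, a four-membered carbon ring that carries an imine nitrogen, N7, on C5 and a methyl group on C9. The other partner is simply `[H][H]`.

What has to happen to reach `C[CH:9]1C[C:5]([NH2:7])=[C:6]1N`? Hb-Ha breaks. C9-Hb forms at the carbon that bears the methyl group, and N7-Ha forms at the imine nitrogen. In between, the drawn double bonds change places: C5-N7 drops to a single bond, C6-C5 rises to a double bond, and C9-C6 drops to a single bond. So the two hydrogen atoms end up at the two ends of the chain N7, C5, C6, C9, and all of this is written as one step.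

Now the questions you need to ask of any barrier you read. How high is it for this step? At which level was the geometry found? And what do the other levels give when they are applied as single points to those same optimised structures?

A convention comes before any number: the level is B3LYP-D3(BJ)/def2-SVP in the gas phase and the energies are given in electronic energy, unless something else is named; a barrier is counted from the separated molecules. With the geometry's own level you get a barrier of 50.5 kcal/mol in electronic energy above the separated molecules at B3LYP-D3(BJ)/def2-SVP in the gas phase. Take away the dispersion term from the name and the single points yield a barrier of 53.8 kcal/mol in electronic energy above the separated molecules at B3LYP/def2-SVP//B3LYP-D3(BJ)/def2-SVP in the gas phase. The third level in the calculation returns a barrier of 55.4 kcal/mol in electronic energy above the separated molecules at M06-2X/def2-TZVP//B3LYP-D3(BJ)/def2-SVP in the gas phase.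

How far apart are these values? Taking the levels in the same order, set against B3LYP-D3(BJ)/def2-SVP, B3LYP/def2-SVP//B3LYP-D3(BJ)/def2-SVP raises the barrier, counted from the separated molecules, by 3.3 kcal/mol, both in electronic energy in the gas phase. For the remaining level, set against B3LYP-D3(BJ)/def2-SVP, M06-2X/def2-TZVP//B3LYP-D3(BJ)/def2-SVP raises the barrier, counted from the separated molecules, by 4.9 kcal/mol, both in electronic energy in the gas phase.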